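The reaction as drawn, `O=C[c:5]1[cH:7][cH:4]o[cH:6]1.C1CC1[CH:3]=[O:9]>>O=C[C:5]1=[CH:7][C@@H:4]2O[C@H:6]1[C@@H:3](C1CC1)[O:9]2`, places a formyl group on C5 of the furan and a cyclopropyl ring on C3, the carbonyl carbon of the second molecule. The step drawn here, read from left to right, is a hetero-Diels-Alder reaction of a diene with a heterodienophile. The diene is `O=C[c:5]1[cH:7][cH:4]o[cH:6]1`, a furan whose four ring carbons run C6, C5, C7, C4 from one side of the ring oxygen to the other. C6 and C4 are the two carbons bonded to that oxygen, and each carries a hydrogen. C5 lies beside C6 and holds the formyl group, while C7 lies beside C4 and carries a hydrogen. The heterodienophile is `[O:9]=[CH:3]C1CC1`, in which C3-O9 is the double bond of the carbonyl group. C3 carries a hydrogen and the cyclopropyl ring. No bond of the formyl group or of the cyclopropyl ring stands among the changes. The two molecules join at the end carbons of the diene: C6-C3 forms between two carbons, and C4-O9 forms between carbon and oxygen. Two bonds form and none breaks. C3-O9 drops to a single bond. Inside the furan, C6-C5 and C7-C4 drop to single bonds, while C5-C7 rises to a double bond. The transition state is exo, with the reacting atoms in a ring of six atoms. The product `O=C[C:5]1=[CH:7][C@@H:4]2O[C@H:6]1[C@@H:3](C1CC1)[O:9]2` is a bridged bicycle, with C4 and C6 as bridgeheads joined by the furan oxygen, by C7 and C5, and by O9 and C3. C4 now bears two oxygens and a hydrogen, C6 bears C3, and the formyl group stays on C5, which keeps its place in the double bond to C7. Electronic energies in the gas phase, barriers from the separated molecules; both levels on geometries from B3LYP-D3(BJ)/def2-SVP. The barrier of this step: 34.1 kcal/mol at B3LYP/def2-SVP; 27.6 kcal/mol at B3LYP-D3(BJ)/def2-SVP; the move, -6.5 kcal/mol. Its class, 638 steps computed alike, has a median of -7.2 kcal/mol for that change, with eight of ten from -8.9 kcal/mol to -6.0 kcal/mol: this step lies inside that span. Add the class's median to a barrier at B3LYP/def2-SVP: in eight of ten or more of these steps the sum lay within 1.7 kcal/mol of the barrier at B3LYP-D3(BJ)/def2-SVP; on a next step of the class allow for as much. For this step too the sum came within the allowance: 26.9 kcal/mol, 0.7 kcal/mol from its barrier at B3LYP-D3(BJ)/def2-SVP.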